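Which bonds have to be made and broken in this step, `CC(C)[C:3]1=[CH:7][CH:8]=[C:5](C)[CH2:2][S:9](=O)(=O)[CH2:4]1>>CC(C)[C:3](/[CH:7]=[CH:8]\[C:5](C)=[CH2:2])=[CH2:4].O=[S:9]=O`?

The step drawn here, read from left to right, is a cheletropic loss of sulfur dioxide from a 2,7-dihydrothiepine 1,1-dioxide to a hexa-1,3,5-triene whose middle double bond is cis along the chain.

Two bonds have to break, C4-S9 and C2-S9. No new link joins atoms that were separate; what the step makes are double bonds out of single ones. In the reactant, S9 stands in a seven-membered ring and carries two oxygens, and it leaves with both of them. Its two ring neighbours are methylene carbons, but their surroundings differ: C4 is joined to C3, which carries an isopropyl group, and C2 is joined to C5, which carries a methyl group. Between C3 and C5 lie C7 and C8, each with one hydrogen, and the ring's two double bonds are C3-C7 and C8-C5. Now follow the carbon chain once S9 has gone. C3-C7 drops to a single bond, and C8-C5 drops to a single bond. C4-C3 rises to a double bond, C7-C8 rises to a double bond, and C5-C2 rises to a double bond. C4 and C2 each end as a methylene end of the open chain.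

The structures are the gas-phase ones throughout, and a solvent model is laid on them in single-point calculations; a barrier is counted from the reactant at its lowest located minimum; every barrier here is an electronic energy at B3LYP-D3(BJ)/def2-SVP. For this step the calculation gives a barrier of 22.5 kcal/mol in the gas phase and of 22.8 kcal/mol in a conductor-like polarizable continuum model of toluene; that makes a shift of +0.3 kcal/mol. Across the 137 steps counted in this class, the same change of medium shifts the barrier by +0.6 kcal/mol in the median, and by +0.1 kcal/mol to +0.8 kcal/mol in eight of ten; this step is one of the counted; it lies within that span. When a further step of the class is taken up, add 0.6 kcal/mol to the value in the gas phase, and the result estimates that step's barrier in the conductor-like model of toluene; that estimate has a margin of 0.5 kcal/mol (so far does the span reach from its median); the margin tells how well the one medium's barrier can stand in for the other's, nothing on the continuum model's accuracy; at 0.5 kcal/mol the margin is over half of the median's 0.6 kcal/mol: the rule says which way the barrier shifts rather than how far. Carried out on this step, the rule gives 22.5 kcal/mol plus 0.6 kcal/mol, that is 23.1 kcal/mol, while the conductor-like model of toluene gives 22.8 kcal/mol, and that leaves 0.3 kcal/mol, inside the margin; the barrier in the gas phase, left as it is, lies just as far from the value computed in the conductor-like model of toluene, 0.3 kcal/mol. On the same geometries the more reliable ωB97M-V/def2-TZVP gives this step a gas-phase barrier of 38.4 kcal/mol.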